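`C[N+:9](=[CH2:3])[N-:8]C(=O)C(F)(F)F.CC[C:7](C)=[CH2:6]>>CC[C@:7]1(C)[CH2:3][N:9](C)[N:8](C(=O)C(F)(F)F)[CH2:6]1`

`C[N+:9](=[CH2:3])[N-:8]C(=O)C(F)(F)F.CO[C:7](C)=[CH2:6]>>CO[C@:7]1(C)[CH2:3][N:9](C)[N:8](C(=O)C(F)(F)F)[CH2:6]1`

Read from left to right, both reactions drawn here are of one class: each is a 1,3-dipolar cycloaddition of an azomethine imine to an alkene.

The ethyl member and the methoxy member start from one and the same azomethine imine. Its methylene end, C3, is double-bonded to N9, which carries a methyl group and the formal positive charge. N8 is bonded to N9, carries the formal negative charge and bears a trifluoroacetyl group. The reacting chain of this molecule runs C3, N9, N8. The partner in each member is an alkene with a methylene end, C6, double-bonded to C7, and C7 carries a methyl group as well.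

In both members two bonds form, C3-C7 and N8-C6, in the same step. C3-N9 drops to a single bond, and C7-C6 drops to a single bond. Nothing leaves: each product holds every atom of its two partners.

The one group that is changed sits on C7. The ethyl member has an ethyl group there, and the methoxy member has a methoxy group, bonded to C7 through its oxygen. C7 is one of the atoms that gains a bond, so the changed group stands directly on a reacting carbon.

Each product is a saturated five-membered ring with two neighbouring nitrogens, a pyrazolidine. Going round the ring from C7, the atoms are C3, N9, N8 and C6.

Two barriers that lie 1.0 kcal/mol or less apart count as too close to call; the two barriers have the same kind of zero: the separated molecules; both kinds of energy rest on the geometries computed at B3LYP-D3(BJ)/def2-SVP, and the harmonic frequencies are computed there too; all barriers here come from one level, B3LYP-D3(BJ)/def2-SVP, in the gas phase; a free energy here means 298.15 K and an ideal gas at 1 atm for every molecule; the free energy, unlike the electronic energy, counts that two separate molecules give up free motion to reach one saddle point.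

The ethyl member's barrier stands at 8.2 kcal/mol and the methoxy member's at 13.0 kcal/mol in electronic energy; the ethyl member's is the lower by 4.8 kcal/mol.

In free energy the barrier is 23.3 kcal/mol for the ethyl member and 28.2 kcal/mol for the methoxy member, a gap of 4.9 kcal/mol with the ethyl member as the lower.

From electronic energy to free energy the ethyl member's barrier moves by +15.1 kcal/mol and the methoxy member's by +15.2 kcal/mol: the gap (the methoxy member's barrier less the ethyl member's) goes from +4.8 kcal/mol to +4.9 kcal/mol and so moves by 0.1 kcal/mol.

With 94 pairs of 113 reactions of this class counted, a barrier's move has a median size of 15.2 kcal/mol, a gap's move one of 0.5 kcal/mol, and eight of ten gaps move by no more than 1.0 kcal/mol; of the 63 pairs whose gap is called in electronic energy, the order in free energy is the same in 57, the reverse in none and too close to call in 6; the class's count takes in this pair too.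

With a further pair of the class in view, what the gap is in electronic energy serves as the estimate in free energy, and eight of ten stay within 1.0 kcal/mol of that; a barrier by itself moves by 15.2 kcal/mol in the median, at least twice as far as a gap (0.5 kcal/mol); how true the harmonic treatment is lies outside these numbers.

Worked on this pair: a move of 0.1 kcal/mol, within the allowance of 1.0 kcal/mol; the ethyl member has the lower barrier in electronic energy and in free energy alike: the order holds.

How often such an estimate holds was counted on some computed cases of the class; for further cases it may hold less often.

Outside that comparison, on the same geometries, the more reliable ωB97M-V/def2-TZVP gives electronic barriers of 14.9 kcal/mol for the ethyl member and 20.0 kcal/mol for the methoxy member.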